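`[RhH2+:5]<-1<-2(<-[CH2:6]=[CH:3]2[C@@H]2Cc3nc(N)nc(c3C2)N(C)c2ccc(OC)cc2)(<-[OH]C)<-[P:1](C)(C)CC[P:4]1(C)C`

The pyrimidine ring with its amino group, the nitrogen that joins a methyl group and the methoxyphenyl ring to it, and the fused cyclopentane ring are the same on both sides of the step, and the ring closed through P1 and P4 stays on Rh5. The change sits at Rh5, where the alkene carbons C3 and C6 meet the hydride H5. The step in question is `[RhH2+:5]<-1<-2(<-[CH2:6]=[CH:3]2[C@@H]2Cc3nc(N)nc(c3C2)N(C)c2ccc(OC)cc2)(<-[OH]C)<-[P:1](C)(C)CC[P:4]1(C)C>>[RhH+:5]<-1([C@@H:3]([C@H]2Cc3c(N(C)c4ccc(OC)cc4)nc(N)nc3C2)[CH3:6])(<-[OH]C)<-[P:4](CC[P:1]1(C)C)(C)C`. The drawing shows an insertion of an alkene into one rhodium-hydrogen bond of a cationic dihydride. The ligands on Rh5 at the start include bis(dimethylphosphino)ethane and methanol, and C3 carries the fused ring system. Behind both geometries and energies stands a neural network potential named OrbMol v2. At the start the alkene is already lined up with the bond from Rh5 to H5. The system is a cation with one charge, computed without a counterion.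

The forecast was made blind, from the kind of step, the drawing and a short note on the start, with no number in view. The forecaster took the metal for a cationic rhodium centre and reasoned that the bound alkene was electron-poor and polarised, that H5 was poised to migrate to the terminal C6 while C3 stayed on the metal as a secondary alkyl, and that this well-aligned shift needed little reorganisation. It judged that the remaining hydride and the strongly donating chelate both weakened the bond from Rh5 to H5, above all if a phosphorus sat opposite, while methanol, a weak donor, could ease the vacancy that opened and the new methyl could hold the metal through an agostic contact. It counted the branched substituent on C3 as the main penalty, a secondary alkyl being a weaker metal partner and costing some strain. Yet it also saw that substituent helping C3 carry partial positive charge at the saddle point as the hydride went to the unhindered end. It therefore looked for a low barrier and, such insertions being usually exothermic, an early to moderately advanced saddle point, with the bond from Rh5 to H5 only slightly stretched and H5 still mainly on rhodium as it reached toward C6.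

The calculation comes next. One arrangement of the ligands was computed. C6-H5 forms, and Rh5-H5 and Rh5-C6 pass into an agostic contact. At the start Rh5-H5 is 1.58 Å, at the transition state 1.63 Å, at the end 1.86 Å. For Rh5-H5 in the transition state the forecast stood at 1.66 Å, 0.03 Å too long. At the transition state Rh5-C6 measures 2.25 Å; it is 2.28 Å at the start and 2.32 Å at the end. At the transition state C3-C6 reads 1.42 Å; it is 1.37 Å at the start and 1.50 Å at the end. Rh5-C3 is 2.15 Å in the transition state and 2.07 Å at the end. Rh5-P1 moves from 2.38 Å at the start to 2.33 Å in the transition state and to 2.24 Å at the end, and Rh5-P4 comes to 2.31 Å in the transition structure, against 2.26 Å at the start and 2.36 Å at the end. C6-H5 is 1.19 Å at the end. No length is given for C6-H5 at the transition state, where the method is less sure. At the end H5 and C6 are held by Rh5 in an agostic contact that is not drawn.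

OrbMol v2 approximates ωB97M-V/def2-TZVPD, and a small network taught at that level on like steps corrected its electronic energies. The electronic energies hold no zero-point energy, while a hydrogen moves in this step. Numbers mean gas-phase electronic energy, measured from the first minimum. This step has a barrier that comes to 4.8 kcal/mol. A single starting conformer underlies the barrier. The guess of 6.0 kcal/mol for the barrier ended up 1.2 kcal/mol too high. End minus start comes to -0.1 kcal/mol, and the two count as level. The earlier and later steps of the cycle were not calculated.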